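The bonds to be made in `F[C:6]F.C[C:5]1=[CH:2]CCCC1=O>>C[C@@:5]12C(=O)CCC[C@@H:2]1[C:6]2(F)F` are C6-C5 and C6-C2, two new bonds to a single carbon. None has to be broken outright, and C5-C2 drops to a single bond.

C6 carries two fluorines and starts out in `F[C]F`. The other partner, `C[C:5]1=[CH:2]CCCC1=O`, is a six-membered ring with a carbonyl group. In that ring, C5 carries the methyl group and stands next to the carbonyl carbon, while C2 carries a hydrogen. The product `C[C@@]12C(=O)CCC[C@@H]1C2(F)F` has a three-membered ring fused to the six-membered ring. As drawn, from left to right, this step is an addition of a singlet carbene to an alkene (cyclopropanation).

How high is the saddle point on the way there? And which number deserves the name of barrier? To start, the level is ωB97M-V/def2-TZVP//B3LYP-D3(BJ)/def2-SVP in the gas phase, the energies are given in electronic energy and a barrier is counted from the separated molecules, unless something else is named. On this footing the saddle point carries a 9.4 kcal/mol barrier above the separated molecules, in electronic energy at ωB97M-V/def2-TZVP//B3LYP-D3(BJ)/def2-SVP in the gas phase.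

What happens once the vibrations enter the count? The first entry is a 10.9 kcal/mol barrier above the separated molecules, in electronic energy with zero-point energy at ωB97M-V/def2-TZVP//B3LYP-D3(BJ)/def2-SVP in the gas phase. Next comes a 10.3 kcal/mol barrier above the separated molecules, in enthalpy at ωB97M-V/def2-TZVP//B3LYP-D3(BJ)/def2-SVP in the gas phase.

And with entropy in the count? The calculation arrives at a 22.5 kcal/mol barrier above the separated molecules, in free energy (harmonic, 1 atm) at ωB97M-V/def2-TZVP//B3LYP-D3(BJ)/def2-SVP in the gas phase.

How are the soft vibrations to be treated? The treatment of low modes after Grimme gives each vibration an entropy between that of a harmonic oscillator and that of a free rotor, closer to the rotor the softer the vibration, while zero-point energy and enthalpy stay harmonic. This treatment brings a 23.0 kcal/mol barrier above the separated molecules, in free energy (low modes after Grimme, 1 atm) at ωB97M-V/def2-TZVP//B3LYP-D3(BJ)/def2-SVP in the gas phase.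

What does the standard state change? With harmonic vibrations the saddle point now carries a 20.6 kcal/mol barrier above the separated molecules, in free energy (harmonic, 1 M) at ωB97M-V/def2-TZVP//B3LYP-D3(BJ)/def2-SVP in the gas phase. With the low modes treated as above, the result is a 21.1 kcal/mol barrier above the separated molecules, in free energy (low modes after Grimme, 1 M) at ωB97M-V/def2-TZVP//B3LYP-D3(BJ)/def2-SVP in the gas phase.

From where is the count made? The two partners also form a complex, and that complex offers a second zero. From there the path shows a 12.8 kcal/mol barrier above the complex of the two partners, in electronic energy at ωB97M-V/def2-TZVP//B3LYP-D3(BJ)/def2-SVP in the gas phase. The same saddle point also has a 14.9 kcal/mol barrier above the complex of the two partners, in free energy (low modes after Grimme, 1 M) at ωB97M-V/def2-TZVP//B3LYP-D3(BJ)/def2-SVP in the gas phase. Counted from the complex of the two partners the barrier in electronic energy at B3LYP-D3(BJ)/def2-SVP in the gas phase is 5.6 kcal/mol higher than counted from the separated molecules. The depth of the complex is no sharp number here: in a double-zeta basis close partners borrow each other's basis functions, and that lowers both the complex and the transition state by a few kcal/mol against the separated molecules.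

Where does the step lead? The path ends with a -42.0 kcal/mol reaction energy between the minima at the two ends of the path, in electronic energy at ωB97M-V/def2-TZVP//B3LYP-D3(BJ)/def2-SVP in the gas phase. The calculation also finds a -44.9 kcal/mol reaction energy between the minima at the two ends of the path, in electronic energy at B3LYP-D3(BJ)/def2-SVP in the gas phase.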